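Start with the drawing. In `Cl[C:9](=[CH2:7])[CH:3]=[O:4]` a chlorine sits on C9, which stands between the methylene end C7 and the carbonyl carbon C3, and O4 is the carbonyl oxygen. In `CO[C:2]1=[CH:6]CCCC1` a methoxy group sits on C2, and C6, its double-bond partner in the six-membered ring, carries one hydrogen. The product is `CO[C@@:2]12CCCC[C@@H:6]1[CH2:7][C:9](Cl)=[CH:3][O:4]2`. C7-C6 forms and O4-C2 forms, so two new bonds close a second ring. C9-C3 rises to a double bond, while C7-C9, C3-O4 and C6-C2 each drop to a single bond. At the transition state the reacting atoms form a ring of six atoms, in the endo arrangement.

The step drawn here, read from left to right, is a hetero-Diels-Alder reaction of a heterodiene with an alkene.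

The ring that holds the reacting double bond sits under the diene's two inner atoms, and the group on that ring's reacting carbon points away from them.

What should the structures alone suggest? The forecaster reasoned that the chlorine and the carbonyl would lower the frontier orbitals of the heterodiene. It reasoned that the methoxy group would raise those of the ring alkene. The forecaster expected a good electronic match from this. It judged that forming a quaternary acetal carbon from a trisubstituted alkene would raise the barrier somewhat. For the energy of the whole step, it reasoned that two pi bonds would be traded for two sigma bonds, with a new carbon-carbon pi bond in the product. It expected this hetero case to be less exothermic than an all-carbon one. The forecaster thought that the fused bicyclic product would pay a price, and that the acetal would pay some of it back.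

How high is the barrier, then? The level is ωB97M-V/def2-TZVP//B3LYP-D3(BJ)/def2-SVP in the gas phase, the energies are given in electronic energy and a barrier is counted from the separated molecules, unless something else is named. The calculation finds a 17.1 kcal/mol barrier at ωB97M-V/def2-TZVP//B3LYP-D3(BJ)/def2-SVP in the gas phase, in electronic energy, above the separated molecules. The blind forecast of 17.5 kcal/mol for the barrier in electronic energy above the separated molecules at ωB97M-V/def2-TZVP//B3LYP-D3(BJ)/def2-SVP in the gas phase was 0.4 kcal/mol too high, which counts as a hit.

Now the kinds of energy, one at a time. Zero-point energy comes in first, and the step then has an 18.8 kcal/mol barrier at ωB97M-V/def2-TZVP//B3LYP-D3(BJ)/def2-SVP in the gas phase, in electronic energy with zero-point energy, above the separated molecules. Enthalpy is next, with an 18.3 kcal/mol barrier at ωB97M-V/def2-TZVP//B3LYP-D3(BJ)/def2-SVP in the gas phase, in enthalpy, above the separated molecules.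

The free energy of activation is the free-energy difference between the transition state and the separated reactants at a chosen temperature and standard state, the quantity that enters a rate constant.

Here the saddle point stands at a 32.3 kcal/mol barrier at ωB97M-V/def2-TZVP//B3LYP-D3(BJ)/def2-SVP in the gas phase, in free energy (harmonic, 1 atm), above the separated molecules. The low-mode treatment brings a 32.8 kcal/mol barrier at ωB97M-V/def2-TZVP//B3LYP-D3(BJ)/def2-SVP in the gas phase, in free energy (low modes after Grimme, 1 atm), above the separated molecules. The other standard state comes last, first with a 30.4 kcal/mol barrier at ωB97M-V/def2-TZVP//B3LYP-D3(BJ)/def2-SVP in the gas phase, in free energy (harmonic, 1 M), above the separated molecules. Its low-mode partner is a 30.9 kcal/mol barrier at ωB97M-V/def2-TZVP//B3LYP-D3(BJ)/def2-SVP in the gas phase, in free energy (low modes after Grimme, 1 M), above the separated molecules.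

Next, the same geometries under other levels. On the geometries optimised at B3LYP-D3(BJ)/def2-SVP, the saddle point's and those of the minima on both sides, the barrier in electronic energy above the separated molecules in the gas phase comes to 9.5 kcal/mol at B3LYP-D3(BJ)/def2-SVP, 19.4 kcal/mol at B3LYP/6-31G(d), 13.5 kcal/mol at ωB97X-D/def2-SVP and 17.1 kcal/mol at ωB97M-V/def2-TZVP. Two shifts belong in these notes. Set against B3LYP-D3(BJ)/def2-SVP, B3LYP/6-31G(d)//B3LYP-D3(BJ)/def2-SVP raises the barrier, counted from the separated molecules, by 9.9 kcal/mol; both barriers are in electronic energy in the gas phase. Set against B3LYP-D3(BJ)/def2-SVP, ωB97X-D/def2-SVP//B3LYP-D3(BJ)/def2-SVP raises the barrier, counted from the separated molecules, by 4.0 kcal/mol; both barriers are in electronic energy in the gas phase.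

Last, where the step leads. The path closes with a reaction energy of -31.8 kcal/mol at B3LYP-D3(BJ)/def2-SVP in the gas phase, in electronic energy, between the minima at the two ends of the path. The calculation also has a reaction energy of -36.8 kcal/mol at ωB97M-V/def2-TZVP//B3LYP-D3(BJ)/def2-SVP in the gas phase, in electronic energy, between the minima at the two ends of the path. The step shows a reaction energy of -37.8 kcal/mol at ωB97M-V/def2-TZVP//B3LYP-D3(BJ)/def2-SVP in the gas phase, in electronic energy, between the separate, relaxed molecules of the two sides. As for the reaction energy, the blind forecast of -26.0 kcal/mol for the reaction energy in electronic energy between the separate, relaxed molecules of the two sides at ωB97M-V/def2-TZVP//B3LYP-D3(BJ)/def2-SVP in the gas phase was 11.8 kcal/mol too high.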